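`C[N+:2](=[CH2:3])[N-:8]C(=O)C(F)(F)F.FC[C:6]#[CH:7]`

C3-C7 and N8-C6 are the two bonds to make in `C[N+:2](=[CH2:3])[N-:8]C(=O)C(F)(F)F.FC[C:6]#[CH:7]>>C[N:2]1[CH2:3][CH:7]=[C:6](CF)[N:8]1C(=O)C(F)(F)F`. No bond is drawn as breaking outright. C3-N2 drops to a single bond, and C7-C6, drawn triple on the left, is drawn double on the right. As drawn, from left to right, this step is a 1,3-dipolar cycloaddition of an azomethine imine to an alkyne.

Reading the left side: in `[CH2:3]=[N+:2](C)[N-:8]C(=O)C(F)(F)F` the positive charge is drawn on N2, which carries a methyl group and the double bond to the methylene carbon C3. The negative charge is drawn on N8, which carries the trifluoroacetyl group. In `[CH:7]#[C:6]CF` the terminal carbon C7 carries the hydrogen, and C6 carries the fluoromethyl group. So the methylene end meets the terminal alkyne carbon, and N8 meets the carbon with the fluoromethyl group. The product `CN1CC=C(CF)N1C(=O)C(F)(F)F` holds a five-membered ring, and both formal charges are gone.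

The saddle point and the minima on both sides were optimised at B3LYP-D3(BJ)/def2-SVP, and every other level here is a single point on those same structures. Questions for later me: how high is the barrier at the geometry's own level? What do the single points at B3LYP/6-31G(d) and M06-2X/def2-TZVP give? And how far does each one sit from the reference number?

Convention for these notes: unless something else is named, an energy here is an electronic energy at B3LYP-D3(BJ)/def2-SVP in the gas phase and a barrier is counted from the separated molecules. The reference number is a barrier that comes to 7.0 kcal/mol above the separated molecules, in electronic energy at B3LYP-D3(BJ)/def2-SVP in the gas phase. The first single point brings a barrier that comes to 14.0 kcal/mol above the separated molecules, in electronic energy at B3LYP/6-31G(d)//B3LYP-D3(BJ)/def2-SVP in the gas phase. The second single point gives a barrier that comes to 13.6 kcal/mol above the separated molecules, in electronic energy at M06-2X/def2-TZVP//B3LYP-D3(BJ)/def2-SVP in the gas phase.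

Now the two ends of the step, in the same sequence. The reference here is a -64.4 kcal/mol reaction energy between the separate, relaxed molecules of the two sides, in electronic energy at B3LYP-D3(BJ)/def2-SVP in the gas phase. The first single point has a -57.2 kcal/mol reaction energy between the separate, relaxed molecules of the two sides, in electronic energy at B3LYP/6-31G(d)//B3LYP-D3(BJ)/def2-SVP in the gas phase. The second has a -58.8 kcal/mol reaction energy between the separate, relaxed molecules of the two sides, in electronic energy at M06-2X/def2-TZVP//B3LYP-D3(BJ)/def2-SVP in the gas phase.

Back to the saddle point for the shifts in the barrier, taking the levels in the same order. With B3LYP-D3(BJ)/def2-SVP as the reference, B3LYP/6-31G(d)//B3LYP-D3(BJ)/def2-SVP gives a barrier, counted from the separated molecules, that is 7.0 kcal/mol higher, in electronic energy in the gas phase. With B3LYP-D3(BJ)/def2-SVP as the reference, M06-2X/def2-TZVP//B3LYP-D3(BJ)/def2-SVP gives a barrier, counted from the separated molecules, that is 6.6 kcal/mol higher, in electronic energy in the gas phase.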